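`C[C:2](=[O:1])[O:7][C@H:8](c1ccco1)[CH2:3]C=O`

Note to self on this step. C2 is the carbonyl carbon of the acetyl group, with O1 as its carbonyl oxygen and O7 as its link to C8. C8 carries O7, a furan ring and one hydrogen. C3 sits next to C8 and carries the aldehyde group, H3 and one further hydrogen. As drawn: `C[C:2](=[O:1])[O:7][C@H:8](c1ccco1)[CH2:3]C=O>>C[C:2]([OH:1])=[O:7].O=C/[CH:3]=[CH:8]/c1ccco1`.

As drawn, from left to right, this step is an ester pyrolysis (syn elimination of an acid from a carboxylic or carbonic ester).

H3-O1 forms, while H3-C3 and C8-O7 break. C3-C8 rises to a double bond, O7-C2 rises to a double bond, and C2-O1 drops to a single bond. At the transition state the reacting atoms form a ring of six atoms. The shape there is s-cis: the aldehyde oxygen lies on the same side of its bond to C3 as the forming C3-C8 double bond.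

The forecaster reasoned that the furan ring should stabilise the partial positive charge on C8 as C8-O7 stretches. It reasoned that H3 should be somewhat acidic because C3 stands alpha to the aldehyde carbonyl. It expected both features to push the barrier below that of an unactivated acetate. For the reaction energy, the forecaster reasoned that the bonds lost and gained should roughly balance. It expected conjugation of the new double bond with the aldehyde and the furan ring to add stabilisation. It thought that splitting into two molecules should hurt little in electronic energy. It concluded that the reaction should end somewhat downhill.

Time for energies: here the level is ωB97M-V/def2-TZVP//B3LYP-D3(BJ)/def2-SVP in the gas phase, energies are told in electronic energy and a barrier is measured from the reactant at its lowest located minimum, save where something else is named. The bare electronic figure comes first, and the calculation gives a barrier that comes to 38.8 kcal/mol in electronic energy above the reactant at its lowest located minimum at ωB97M-V/def2-TZVP//B3LYP-D3(BJ)/def2-SVP in the gas phase. The blind forecast of 36.0 kcal/mol for the barrier in electronic energy above the reactant at its lowest located minimum at ωB97M-V/def2-TZVP//B3LYP-D3(BJ)/def2-SVP in the gas phase turned out 2.8 kcal/mol too low.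

Now up the ladder of energy kinds. The next rung has a barrier that comes to 34.9 kcal/mol in electronic energy with zero-point energy above the reactant at its lowest located minimum at ωB97M-V/def2-TZVP//B3LYP-D3(BJ)/def2-SVP in the gas phase. After it stands a barrier that comes to 34.8 kcal/mol in enthalpy above the reactant at its lowest located minimum at ωB97M-V/def2-TZVP//B3LYP-D3(BJ)/def2-SVP in the gas phase. The rung after that brings a barrier that comes to 35.2 kcal/mol in free energy (harmonic, 1 atm) above the reactant at its lowest located minimum at ωB97M-V/def2-TZVP//B3LYP-D3(BJ)/def2-SVP in the gas phase.

The treatment of low modes after Grimme gives each vibration an entropy between that of a harmonic oscillator and that of a free rotor, closer to the rotor the softer the vibration, while zero-point energy and enthalpy stay harmonic. With that treatment the calculation arrives at a barrier that comes to 35.1 kcal/mol in free energy (low modes after Grimme, 1 atm) above the reactant at its lowest located minimum at ωB97M-V/def2-TZVP//B3LYP-D3(BJ)/def2-SVP in the gas phase.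

The standard state is the last thing to change. The harmonic treatment then offers a barrier that comes to 35.2 kcal/mol in free energy (harmonic, 1 M) above the reactant at its lowest located minimum at ωB97M-V/def2-TZVP//B3LYP-D3(BJ)/def2-SVP in the gas phase. The Grimme treatment offers a barrier that comes to 35.1 kcal/mol in free energy (low modes after Grimme, 1 M) above the reactant at its lowest located minimum at ωB97M-V/def2-TZVP//B3LYP-D3(BJ)/def2-SVP in the gas phase.

Now where the step leads. The path ends with a reaction energy of -3.1 kcal/mol in electronic energy between the minima at the two ends of the path at ωB97M-V/def2-TZVP//B3LYP-D3(BJ)/def2-SVP in the gas phase. The geometry method gives a reaction energy of -10.5 kcal/mol in electronic energy between the minima at the two ends of the path at B3LYP-D3(BJ)/def2-SVP in the gas phase. Separating the molecules gives a reaction energy of 9.6 kcal/mol in electronic energy between the separate, relaxed molecules of the two sides at ωB97M-V/def2-TZVP//B3LYP-D3(BJ)/def2-SVP in the gas phase. The blind forecast of -4.0 kcal/mol for the reaction energy in electronic energy between the separate, relaxed molecules of the two sides at ωB97M-V/def2-TZVP//B3LYP-D3(BJ)/def2-SVP in the gas phase turned out 13.6 kcal/mol too low.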